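Start with the groups on the reacting atoms. In the azide `COC[N:1]=[N+:9]=[N-:7]` the chain of three nitrogens runs N1, N9, N7. N1 is the end that carries a substituent, a methoxymethyl group: a methylene carbon bonded to N1, and on that carbon an oxygen that bears a methyl group. N7 is the other end of the chain and carries no substituent. N9 stands in the middle with the formal positive charge as drawn, and N7 has the formal negative charge.

The alkyne `C[C:8]#[C:2]Br` has its triple bond between C8 and C2. C8 carries a methyl group and C2 carries a bromine atom. Neither alkyne carbon has a hydrogen on it, and the two ends of the triple bond bear different substituents.

The step as drawn is `COC[N:1]=[N+:9]=[N-:7].C[C:8]#[C:2]Br>>COC[n:1]1[n:9][n:7][c:8](C)[c:2]1Br`. The new bonds N1-C2 and N7-C8 form in the same step, and the three nitrogens and the two alkyne carbons close into a ring of five atoms. No bond breaks. N1-N9, N9-N7 and C2-C8 are multiple bonds in the reactants as drawn and ring bonds in the product.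

The product `COC[n:1]1[n:9][n:7][c:8](C)[c:2]1Br` is a triazole, and going round its ring gives N1, N9, N7, C8, C2 and back to N1. The methoxymethyl group stays on N1, the methyl group stays on C8 and the bromine stays on C2. The carbon with the bromine therefore stands next to the substituted nitrogen, and the carbon with the methyl group stands next to N7. N9 and N7 carry no substituent in the ring, and the product is drawn with no formal charges.

This reaction's class has a card, which rests on 56 reactions of our own computing; each is, as drawn, a 1,3-dipolar cycloaddition of an azide to an alkyne, and has a path that joins its two ends; all of them pair an azide with an internal alkyne or ethyne. The level is ωB97M-V/def2-TZVP//B3LYP-D3(BJ)/def2-SVP in the gas phase, the energies are electronic, and a barrier counts from the separated molecules. The card's barriers have a median of 20.0 kcal/mol; eight of ten lie between 15.1 kcal/mol and 21.6 kcal/mol. The card's test on itself: each member is left out in turn and given the median of the others; the mean absolute error is 2.0 kcal/mol, and 75% of the estimates lie within two kcal/mol. The card's estimate for this reaction, made without it, comes to 20.0 kcal/mol. The barrier from the calculation itself is 19.9 kcal/mol. Among the card's barriers this one lies inside the span that holds eight of ten. At 0.1 kcal/mol too high, the estimate's miss is smaller than the card's mean error of 2.0 kcal/mol. At the saddle point, for N1-C2 the card's middle eight tenths run from 2.15 Å to 2.30 Å, the card's estimate is 2.23 Å, the calculated length 2.19 Å; for N7-C8 the card's middle eight tenths run from 2.12 Å to 2.25 Å, the card's estimate is 2.16 Å, the calculated length 2.24 Å. As judged by how far its bonds have changed, the saddle point is early.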